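Start with the reactant as drawn, `C[c:4]1[n:9][cH:1][c:8](O)[nH:7]1`. It is a five-membered ring holding two nitrogens and three carbons. C4 carries a methyl group and sits between the two nitrogens, N9 and N7. N7 is the ring nitrogen that bears a hydrogen. Next to N7 comes C8, the carbon with the hydroxyl group, and next to C8 comes C1, the ring carbon with a hydrogen, which links back to N9.

The product is `[H]/[N:7]=[C:8](\O)[C@@H:1]1[N:9]=[C:4]1C`. Here C4, N9 and C1 make a three-membered ring, and C8 hangs off C1 as a side chain with its hydroxyl group and with N7. Reading from one drawing to the other, C4-N7 breaks and C4-C1 forms. Across the ring, C1-C8 drops to a single bond and C8-N7 rises to a double bond. The whole reaction is `C[c:4]1[n:9][cH:1][c:8](O)[nH:7]1>>[H]/[N:7]=[C:8](\O)[C@@H:1]1[N:9]=[C:4]1C`.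

Where does the charge sit on these five atoms along the way?

Atom by atom, the IAO charge, at B3LYP-D3(BJ)/def2-SVP, in e at the reactant end of the path, then at the transition state, then at the product end: C1 -0.18, -0.26, -0.11; C8 0.24, 0.32, 0.34; N7 -0.26, -0.57, -0.50; C4 0.19, 0.33, 0.21; N9 -0.33, -0.21, -0.25.

C4 is the methyl-bearing carbon, the one atom that takes part in both the breaking and the forming bond. In the calculation, C4 is more positive at the transition state than at either end of the path: by 0.14 e than at the reactant end, by 0.12 e than at the product end. N7 is the other end of the breaking bond, the nitrogen that keeps its hydrogen and stays attached to C8. The computed charges show that among the labelled atoms N7 has become more negative by 0.31 e on the way to the transition state, more than any other. What of the five atoms as a set? Here taken together, the labelled atoms bear more charge, whatever its sign, at the transition state than at either end of the path.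

How far has each bond come at the saddle point?

The Wiberg bond orders (IAO basis, at B3LYP-D3(BJ)/def2-SVP) of the bonds that change, each at the reactant end of the path, at the transition state and at the product end: C4-C1 0.04, 0.38, 0.96; C4-N7 1.18, 0.22, 0.02; C1-C8 1.51, 1.29, 0.99; N9-C1 1.25, 0.90, 0.90; C8-N7 1.18, 1.53, 1.84; C4-N9 1.59, 2.07, 1.89.

The two bonds that matter for the ring contraction both end at C4: one runs to N7 in the old ring, the other to C1 across it. Which of them has gone further at the top of the path? By the bond orders, of the bonds that form or break, C4-N7, which breaks, has come furthest at the transition state, 82% of its change in bond order, and C4-C1, which forms, least, 37%.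

How high is the climb for turning the five-membered ring into the three-membered one with its side chain? The calculation gives a barrier of 90.8 kcal/mol in electronic energy above the minimum at the reactant end of the path at ωB97M-V/def2-TZVP//B3LYP-D3(BJ)/def2-SVP in the gas phase.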